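Bonds to make and break in `C=C[N:8]=[N+:7]=[N-:9].COC(=O)[C:4]#[C:2]C(F)(F)F>>C=C[n:8]1[n:7][n:9][c:2](C(F)(F)F)[c:4]1C(=O)OC`, by label: N8-C4 and N9-C2 form, and no bond breaks. N7-N9 and C4-C2 remain bonds between the same atoms. The step drawn here, read from left to right, is a 1,3-dipolar cycloaddition of an azide to an alkyne. On the left stand two molecules. The first, `C=C[N:8]=[N+:7]=[N-:9]`, is vinyl azide: a vinyl group on a chain of three nitrogens. N8 carries the vinyl group, N7 is the middle nitrogen with the formal plus charge, and N9 is the terminal nitrogen with the formal minus charge. N8 is drawn double to N7, and N7 is drawn double to N9. The second molecule, `COC(=O)[C:4]#[C:2]C(F)(F)F`, is an alkyne with a different group on each end. C4 carries the methyl ester group, C2 carries the trifluoromethyl group, and the triple bond C4-C2 joins them. Neither alkyne carbon bears a hydrogen. The vinyl group has no labelled atom, and its carbon-carbon double bond is drawn the same on both sides of the arrow. The product, `C=C[n:8]1[n:7][n:9][c:2](C(F)(F)F)[c:4]1C(=O)OC`, holds one new ring, a five-membered triazole ring of three nitrogens and two carbons. In that ring N8 keeps its vinyl group and is newly bonded to C4, the ester-bearing carbon, while N9 is newly bonded to C2, the carbon with the trifluoromethyl group. N7-N9 and C4-C2 are now ring bonds. The product is drawn with no formal charge on any atom. Geometries from B3LYP-D3(BJ)/def2-SVP; on them electronic energies in the gas phase, barriers from the separated molecules. At B3LYP/def2-SVP this step's barrier is 15.6 kcal/mol, at B3LYP-D3(BJ)/def2-SVP 9.3 kcal/mol: a move by -6.3 kcal/mol. Eight of ten of the 131 steps of its class computed alike show a move between -8.0 kcal/mol and -5.2 kcal/mol, with a median of -6.6 kcal/mol: this step lies inside that span. Add the class's median to a barrier at B3LYP/def2-SVP: in eight of ten or more of these steps the sum lay within 1.4 kcal/mol of the barrier at B3LYP-D3(BJ)/def2-SVP; on a next step of the class allow for as much. For this step too the sum came within the allowance: 9.0 kcal/mol, 0.3 kcal/mol from its barrier at B3LYP-D3(BJ)/def2-SVP; taken as it is, the barrier at B3LYP/def2-SVP misses that at B3LYP-D3(BJ)/def2-SVP by 6.3 kcal/mol; this step is one of the 131 steps counted.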